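Note to self on one saddle point. Bonds to track in `C[Se:8]c1cccnc1.C[C:9](=[O:1])[O:4][OH:3]>>C[Se@@:8](c1cccnc1)=[O:3].C[C:9]([OH:1])=[O:4]`: Se8-O3 forms, H3-O1 forms, O3-H3 breaks, O3-O4 breaks. As drawn, from left to right, this step is an oxidation of a selenide to the selenoxide by a peracid. Reading the drawing, O3 leaves the oxygen-oxygen link of the peracid for selenium, and H3, which sat on O3, ends up on O1, the carbonyl oxygen. C9-O1 drops to a single bond and O4-C9 rises to a double bond, so the acid comes out with O1 and O4 having swapped roles.

How high is this climb, then? And when I write down the barrier, which number do I mean: which kind of energy, which level, which medium?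

The level is ωB97M-V/def2-TZVP//B3LYP-D3(BJ)/def2-SVP in the gas phase, the energies are given in electronic energy and a barrier is counted from the complex of the two partners, unless something else is named. The starting number for this saddle point is a 21.1 kcal/mol barrier in electronic energy above the complex of the two partners at ωB97M-V/def2-TZVP//B3LYP-D3(BJ)/def2-SVP in the gas phase. Walking through the kinds of energy from there, zero-point energy gives a 19.7 kcal/mol barrier in electronic energy with zero-point energy above the complex of the two partners at ωB97M-V/def2-TZVP//B3LYP-D3(BJ)/def2-SVP in the gas phase. Enthalpy brings a 19.6 kcal/mol barrier in enthalpy above the complex of the two partners at ωB97M-V/def2-TZVP//B3LYP-D3(BJ)/def2-SVP in the gas phase. Free energy is next, with an 18.6 kcal/mol barrier in free energy (harmonic, 1 atm) above the complex of the two partners at ωB97M-V/def2-TZVP//B3LYP-D3(BJ)/def2-SVP in the gas phase.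

Reminder on low modes after Grimme: each vibration's entropy is placed between that of a harmonic oscillator and that of a free rotor, the softer the vibration the closer to the rotor, while zero-point energy and enthalpy stay harmonic. That treatment gives a 19.2 kcal/mol barrier in free energy (low modes after Grimme, 1 atm) above the complex of the two partners at ωB97M-V/def2-TZVP//B3LYP-D3(BJ)/def2-SVP in the gas phase. The standard state is the final switch in this series. Harmonic modes there give an 18.6 kcal/mol barrier in free energy (harmonic, 1 M) above the complex of the two partners at ωB97M-V/def2-TZVP//B3LYP-D3(BJ)/def2-SVP in the gas phase. The Grimme treatment there gives a 19.2 kcal/mol barrier in free energy (low modes after Grimme, 1 M) above the complex of the two partners at ωB97M-V/def2-TZVP//B3LYP-D3(BJ)/def2-SVP in the gas phase.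

Now keep the structures and change the method. With the saddle point and the minima on both sides kept as optimised at B3LYP-D3(BJ)/def2-SVP, the barrier in electronic energy above the complex of the two partners in the gas phase comes to 13.2 kcal/mol at B3LYP-D3(BJ)/def2-SVP, 11.7 kcal/mol at B3LYP-D3(BJ)/6-31G(d), 25.3 kcal/mol at M06-2X/6-31G(d), 22.1 kcal/mol at ωB97X-D/def2-SVP and 21.1 kcal/mol at ωB97M-V/def2-TZVP. Three shifts against the geometry's own level go in my notes. With B3LYP-D3(BJ)/def2-SVP as the reference, B3LYP-D3(BJ)/6-31G(d)//B3LYP-D3(BJ)/def2-SVP gives a barrier, counted from the complex of the two partners, that is 1.5 kcal/mol lower, in electronic energy in the gas phase. Then, with B3LYP-D3(BJ)/def2-SVP as the reference, M06-2X/6-31G(d)//B3LYP-D3(BJ)/def2-SVP gives a barrier, counted from the complex of the two partners, that is 12.1 kcal/mol higher, in electronic energy in the gas phase. And then, with B3LYP-D3(BJ)/def2-SVP as the reference, ωB97X-D/def2-SVP//B3LYP-D3(BJ)/def2-SVP gives a barrier, counted from the complex of the two partners, that is 8.9 kcal/mol higher, in electronic energy in the gas phase.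

Solvent models come last. Going from the gas phase to a conductor-like polarizable continuum model of acetonitrile at B3LYP-D3(BJ)/def2-SVP, in electronic energy, lowers the barrier, counted from the complex of the two partners, by 2.3 kcal/mol. Same solvent, other model: going from the gas phase to the SMD (solvation model based on density) continuum model of acetonitrile at B3LYP-D3(BJ)/def2-SVP, in electronic energy, lowers the barrier, counted from the complex of the two partners, by 1.5 kcal/mol. For the other solvent, going from the gas phase to a conductor-like polarizable continuum model of toluene at B3LYP-D3(BJ)/def2-SVP, in electronic energy, lowers the barrier, counted from the complex of the two partners, by 1.2 kcal/mol.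

Where does the step lead? The path ends with a -35.7 kcal/mol reaction energy in electronic energy between the minima at the two ends of the path at ωB97M-V/def2-TZVP//B3LYP-D3(BJ)/def2-SVP in the gas phase. The step also shows a -31.8 kcal/mol reaction energy in electronic energy between the minima at the two ends of the path at B3LYP-D3(BJ)/def2-SVP in the gas phase.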